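On seeing the two structures, the forecaster thought of a ring closure in which both new bonds would be made in one go. The molecules are `[CH2:1]=[CH:3][C:4](=[CH2:8])C(F)(F)F` and `[CH2:9]=[CH:6]C=O`, and the product is `O=C[C@@H:6]1[CH2:1][CH:3]=[C:4](C(F)(F)F)[CH2:8][CH2:9]1`. Partner A is `[CH2:1]=[CH:3][C:4](=[CH2:8])C(F)(F)F`, which bears C1, C3, C4 and C8, and partner B is `[CH2:9]=[CH:6]C=O`, which bears C6 and C9. As drawn, C1-C6 forms and C8-C9 forms, C3-C4 rises to a double bond, C1-C3, C4-C8 and C6-C9 drop to single bonds, and a six-membered carbocycle results, with the aldehyde group on C6 and the trifluoromethyl group on C4.

The forecaster reasoned that the aldehyde group would pull electron density out of the alkene of partner B. It reasoned that C9 should then be the carbon hungriest for electrons. The forecaster argued that the trifluoromethyl group would leave partner A poorer in electrons than a plain diene, and that this should make it a poorer match for partner B. The barrier was expected to be pushed up for that reason. On the two new bonds, the forecaster expected the one to C9 to be further on and the one to C6 to trail. It reasoned that the trifluoromethyl group next to C8 would blunt that end of partner A, so the difference between the two lengths should be moderated. The forecaster judged that both contacts would still be longer than a single bond, and it guessed a central transition state.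

Now to what the calculation gives, starting with geometry. The reacting atoms form a ring of six atoms at the saddle point, in the endo arrangement, with the aldehyde carbonyl group s-cis to the C6-C9 double bond, and the vibration there has a single imaginary frequency of 395i cm-1. The optimised structure has C8-C9 measuring 2.07 Å at the transition state. The forecast of 2.15 Å for C8-C9 came out 0.08 Å too long, which counts as a hit. The other contact comes out as C1-C6 measuring 2.59 Å. On that distance, the forecast of 2.38 Å for C1-C6 came out 0.21 Å too short. For scale, the finished ring has C1-C6 measuring 1.55 Å at the product end of the path and C8-C9 measuring 1.54 Å.

The next question is what the climb costs. A word on conventions: unless something else is named, an energy here is an electronic energy at ωB97M-V/def2-TZVP on geometries from B3LYP-D3(BJ)/def2-SVP in the gas phase, and a barrier is counted from the separated molecules. On the level used for the geometry the calculation splits the energy into parts: the 17.0 kcal/mol of electronic energy to distort partner A, the 9.3 kcal/mol of electronic energy to distort partner B and the electronic interaction energy of -18.2 kcal/mol between them add up to the barrier of 8.1 kcal/mol in electronic energy above the separated molecules at B3LYP-D3(BJ)/def2-SVP in the gas phase. With the larger basis set, the saddle point stands as a 15.6 kcal/mol barrier in electronic energy above the separated molecules at ωB97M-V/def2-TZVP//B3LYP-D3(BJ)/def2-SVP in the gas phase. The blind forecast of 20.0 kcal/mol for the barrier in electronic energy above the separated molecules at ωB97M-V/def2-TZVP//B3LYP-D3(BJ)/def2-SVP in the gas phase came out 4.4 kcal/mol too high. The ring closure itself comes with a -48.5 kcal/mol reaction energy in electronic energy between the separate, relaxed molecules of the two sides at ωB97M-V/def2-TZVP//B3LYP-D3(BJ)/def2-SVP in the gas phase.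

What remains is how far the bonding has come at the saddle point. For the terms used, the charges are IAO charges and the bond orders are of Wiberg's kind, in the IAO basis, at B3LYP-D3(BJ)/def2-SVP. Computed at that point are a bond order of 0.45 for C8-C9 at the transition state and a bond order of 0.21 for C1-C6. Expressed as progress, on average the two forming bonds stand at 32% of their change in bond order. Regarding where the saddle point lies along the path, the blind forecast that the transition state would be central does not hold: the saddle point is early.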